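In `[BH3-:9][NH3+:7].CCCC[C:4](C)=[O:1]>>[BH2:9][NH2:7].CCCC[C@@H:4](C)[OH:1]` the bonds to make are H7-O1 and H9-C4, and the bonds to break are H7-N7 and B9-H9. As drawn, from left to right, this step is a transfer of two hydrogens from an amine borane to a carbonyl group. The amine borane, `[BH3-:9][NH3+:7]`, has just two heavy atoms, boron B9 and nitrogen N7, joined by one bond. B9 carries three hydrogens and a formal negative charge; N7 carries three hydrogens and a formal positive charge. Of these six hydrogens two take part: H9 on B9 and H7 on N7. The other four stay where they are, two on each heavy atom. The ketone, `CCCC[C:4](C)=[O:1]`, is an open chain of six carbons with the carbonyl group at the second carbon. Its carbonyl carbon C4 bears a methyl group and a butyl group and is double-bonded to O1. The ketone has no ring and no stereocentre. Each of the two hydrogens crosses from the amine borane to the ketone. H9 leaves boron for the carbon end of the carbonyl group: B9-H9 breaks and H9-C4 is the new bond. H7 leaves nitrogen for the oxygen end: H7-N7 breaks and H7-O1 is the new bond. C4-O1 drops to a single bond. In the alcohol, `CCCC[C@@H:4](C)[OH:1]`, C4 now bears four different groups and is a stereocentre, drawn as one mirror-image form, and O1 is a hydroxyl oxygen. In the other product, `[BH2:9][NH2:7]`, B9 and N7 each bear two hydrogens and no formal charge. Counted from the complex of the two partners: electronic energies, gas phase, geometries from B3LYP-D3(BJ)/def2-SVP throughout. From the separated molecules this step's barrier at B3LYP-D3(BJ)/def2-SVP reads 1.0 kcal/mol; they first bind to a complex 12.7 kcal/mol below them, and from that complex the barriers here are counted. Keep basis-set superposition in mind: with a double-zeta basis, partners that sit close use each other's basis functions, so the complex and the saddle point both come out a few kcal/mol too low relative to the separated molecules. This step's barrier is 13.7 kcal/mol at B3LYP-D3(BJ)/def2-SVP and 17.5 kcal/mol at ωB97M-V/def2-TZVP: it moves by +3.8 kcal/mol. Of its class 155 steps are computed alike: for them that move has a median of +3.4 kcal/mol, and eight of ten lie between +2.4 kcal/mol and +4.3 kcal/mol: this step lies inside that span. A next step of this class computed alike: its barrier at B3LYP-D3(BJ)/def2-SVP plus the class's median, give or take 1.0 kcal/mol, is what to expect at ωB97M-V/def2-TZVP: it held in eight of ten or more of these steps. For this step the sum is 17.1 kcal/mol and the barrier at ωB97M-V/def2-TZVP 17.5 kcal/mol: 0.4 kcal/mol apart, within the allowance; without the median added the miss is 3.8 kcal/mol; this step is one of the 155 steps counted.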